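`N#Cc1ccc([N:8]=[N+:5]=[N-:4])cc1.COC(=O)C[C:6]#[CH:3]>>COC(=O)C[c:6]1[n:4][n:5][n:8](-c2ccc(C#N)cc2)[cH:3]1`

`N#CC[N:8]=[N+:5]=[N-:4].COC(=O)C[C:6]#[CH:3]>>COC(=O)C[c:6]1[n:4][n:5][n:8](CC#N)[cH:3]1`

One class holds both reactions shown: taken from left to right as drawn, either one is a 1,3-dipolar cycloaddition of an azide to an alkyne.

The single change: the group on N8 is 4-cyanophenyl in the 4-cyanophenyl member and cyanomethyl in the cyanomethyl member. Left-hand side of each reaction: two separate molecules. One is the azide, a chain N8, N5, N4 with the group on N8 and N4 at the free end. The other is the alkyne, the same molecule in both members: C3 is the terminal carbon and bears a hydrogen; C6 is triple-bonded to it and bears a methylene carrying the methyl ester group. Right-hand side of each reaction: one molecule with a five-membered ring, running C6, N4, N5, N8, C3 and back to C6. Two bonds are new in both members: N8-C3 forms and N4-C6 forms. No bond is gone: each pair of atoms bonded on the left-hand side is bonded on the right-hand side too. C3-C6, drawn triple on the left-hand side, and N8-N5 and N5-N4, drawn double there, are ring bonds on the right-hand side. The changed group sits directly on N8, an atom whose bonds change, on both sides: on the azide chain at the left, on the ring at the right. In the 4-cyanophenyl member N8 holds a benzene ring carbon, with the cyano group para to it on that ring. In the cyanomethyl member N8 holds a methylene carbon, and the cyano group stands on that carbon.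

The same structures, those optimised at B3LYP-D3(BJ)/def2-SVP, are used at both levels; neither the kind of energy nor the medium changes: each number is an electronic reaction energy in the gas phase; a difference of 1.0 kcal/mol or less is too close to call; above that, the lower reaction energy is the more negative or less positive one; for both members the reaction energy is taken between the separate, relaxed molecules of the two sides, right-hand side less left-hand side. At B3LYP-D3(BJ)/def2-SVP the reaction energy of the 4-cyanophenyl member is -74.1 kcal/mol and that of the cyanomethyl member -77.5 kcal/mol; the difference comes to 3.4 kcal/mol, and the lower value belongs to the cyanomethyl member. The 4-cyanophenyl member has a reaction energy of -74.2 kcal/mol at ωB97M-V/def2-TZVP, the cyanomethyl member one of -76.7 kcal/mol; the difference comes to 2.5 kcal/mol, and the lower value belongs to the cyanomethyl member. The difference, the cyanomethyl member's reaction energy less the 4-cyanophenyl member's, is what a formal exchange would cost or give: the cyanomethyl member's reaction forwards together with the 4-cyanophenyl member's backwards. From B3LYP-D3(BJ)/def2-SVP to ωB97M-V/def2-TZVP, -0.1 kcal/mol is the shift of the 4-cyanophenyl member's reaction energy and +0.8 kcal/mol that of the cyanomethyl member's; that takes the difference from -3.4 kcal/mol to -2.5 kcal/mol: a change of 0.9 kcal/mol. In this class, where 697 pairs of 504 reactions are counted, 0.4 kcal/mol is the median size of a difference's change, 0.6 kcal/mol that of a reaction energy's shift; in eight pairs out of ten the change is 0.8 kcal/mol or less; ranking is possible at B3LYP-D3(BJ)/def2-SVP for 438 pairs: at ωB97M-V/def2-TZVP the ranking comes out the same in 398, opposite in none, too close to call in 40; this pair is one of the pairs counted for the class. If a further pair from the class is to be judged, take the difference at ωB97M-V/def2-TZVP to be its value at B3LYP-D3(BJ)/def2-SVP: within 0.8 kcal/mol of that value eight times out of ten; the lower member stays the lower in 398 of 438 pairs that can be ranked; for a single reaction energy the median shift is 0.6 kcal/mol: above a difference's 0.4 kcal/mol, yet under twice that; what is measured is the change of level, not the error of either level. Carried over unchanged, this pair's difference would be off by 0.9 kcal/mol, outside the 0.8 kcal/mol allowed; at B3LYP-D3(BJ)/def2-SVP as at ωB97M-V/def2-TZVP, the lower reaction energy belongs to the cyanomethyl member.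

How often such an estimate holds was counted on some computed cases of the class; for further cases it may hold less often.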